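In `C[CH:2]=[N+:3]=[N-:4].CCO[C:6]#[CH:8]>>CCO[C:6]1=[CH:8][C@@H:2](C)[N:3]=[N:4]1`, a methyl group and one hydrogen sit on C2, the carbon end of diazoethane; next to it stands N3, with a positive formal charge, and beyond that N4, with a negative one. The partner is ethoxyacetylene: the oxygen of the ethoxy group is attached to C6, one carbon of the triple bond, and C8, the other carbon, carries one hydrogen. The two ends of the three-atom chain C2, N3, N4 add across the triple bond. The new bond C2-C8 forms between the methyl-bearing carbon and the hydrogen-bearing alkyne carbon, and the new bond N4-C6 forms between the negatively charged nitrogen and the ethoxy-bearing carbon. C2-N3 drops to a single bond, and C8-C6 drops to a double bond. The new ring has five atoms; in it C2 is a stereocentre with four single bonds, and N3 and N4 carry no formal charge.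

We have computed 48 reactions of this reaction's class ourselves and counted them into a card (a summary in numbers, counted over reactions of one class); as drawn, each of them is a 1,3-dipolar cycloaddition of a diazo compound to an alkyne; without exception they pair a diazo compound with a terminal alkyne; of each the card counts the path that bonds the substituted carbon of the alkyne to the nitrogen end of the dipole. From member to member of the card the group on the diazo carbon and the group on the triple bond change; as drawn they differ in nothing else. Measured from the separated molecules, every barrier here is an electronic energy at ωB97M-V/def2-TZVP//B3LYP-D3(BJ)/def2-SVP in the gas phase. The barriers on the card centre on a median of 15.1 kcal/mol and, for eight of ten, stay between 11.1 kcal/mol and 18.4 kcal/mol. The card checks itself: one member is left out and estimated by the median of the rest, and so each in turn; the mean miss is 2.2 kcal/mol, and for 44% of the members the estimate comes within two kcal/mol. For this reaction, left out of the count, the card says 15.1 kcal/mol. For this reaction the calculation gives a barrier of 15.3 kcal/mol. This reaction's barrier falls inside the span of eight of ten of the card's barriers. The estimate stands 0.2 kcal/mol too low, which is smaller than the 2.2 kcal/mol that the card errs by on the mean. At the saddle point, eight of ten of the card's reactions show C2-C8 at 2.15 Å to 2.25 Å; estimate 2.21 Å, calculation 2.25 Å; eight of ten of the card's reactions show N4-C6 at 2.30 Å to 2.54 Å; estimate 2.38 Å, calculation 2.51 Å.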